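`C/[CH:2]=[CH:6]/[CH:9]=[CH2:3].C=C[CH:1]=[O:4]>>C=C[C@H:1]1[CH2:3][CH:9]=[CH:6][C@H:2](C)[O:4]1`

`CC(=O)O/[CH:2]=[CH:6]/[CH:9]=[CH2:3].C=C[CH:1]=[O:4]>>C=C[C@@H:1]1[CH2:3][CH:9]=[CH:6][C@@H:2](OC(C)=O)[O:4]1`

As drawn, from left to right, either reaction is a hetero-Diels-Alder reaction of a diene with a heterodienophile.

The two structures differ at one place: C2 carries a methyl group in the methyl member and an acetoxy group, attached through its ester oxygen, in the acetoxy member. Each diene is an open chain of four carbons in the sequence C2, C6, C9, C3, drawn with double bonds at C6-C2 and C3-C9, and C3 is its unsubstituted methylene end. The partner in both members is acrolein, whose carbonyl carbon C1 is double-bonded to O4 and bears a vinyl group. In both members two bonds form: C3-C1 and C2-O4. No bond breaks as drawn. C1-O4 drops to a single bond, as do C3-C9 and C6-C2, and C9-C6 rises to a double bond. The changed group sits directly on a reacting atom: C2 is the carbon that gains the bond to O4. The reacting atoms form a ring of six atoms at an exo transition state in both members. Each product is a dihydropyran, a six-membered ring running O4, C1, C3, C9, C6, C2, with its ring double bond at C9-C6. C1 bears the vinyl group. C2 bears the methyl group in the methyl member's product; in the acetoxy member's product it bears the acetoxy group and is bonded to two oxygens.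

All barriers here are electronic energies in the gas phase; gaps of 1.0 kcal/mol or less are left uncalled; a barrier means, for both members, the height above the separated molecules; the energies at both levels rest on the geometries optimised at B3LYP-D3(BJ)/def2-SVP.

At B3LYP/def2-SVP the barrier is 27.8 kcal/mol for the methyl member and 25.2 kcal/mol for the acetoxy member; the acetoxy member's is the lower by 2.6 kcal/mol.

At B3LYP-D3(BJ)/def2-SVP, the methyl member has a barrier of 20.5 kcal/mol and the acetoxy member one of 16.5 kcal/mol; the acetoxy member's is the lower by 4.0 kcal/mol.

Set against B3LYP/def2-SVP, B3LYP-D3(BJ)/def2-SVP moves the methyl member's barrier by -7.3 kcal/mol and the acetoxy member's by -8.7 kcal/mol: the gap (the acetoxy member's barrier less the methyl member's) goes from -2.6 kcal/mol to -4.0 kcal/mol and so moves by 1.4 kcal/mol.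

For the 509 pairs counted in this class, which 516 reactions make up, a gap moves by 0.3 kcal/mol in the median where a barrier moves by 7.2 kcal/mol (sizes alone), and by 0.8 kcal/mol or less in eight pairs of ten; the order that is called at B3LYP/def2-SVP, in 349 pairs, stands at B3LYP-D3(BJ)/def2-SVP in 322, is turned round in 2 and is too close to call in 25; this pair is one of those counted.

Should a further pair of this class come up, the gap at B3LYP/def2-SVP stands for the gap at B3LYP-D3(BJ)/def2-SVP, give or take 0.8 kcal/mol in eight cases of ten; a barrier by itself moves by 7.2 kcal/mol in the median, at least twice as far as a gap (0.3 kcal/mol); how true either level is lies outside these numbers.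

Here the gap moves by 1.4 kcal/mol, which is beyond the allowance of 0.8 kcal/mol; the order of the two holds, with the acetoxy member the lower at B3LYP/def2-SVP as at B3LYP-D3(BJ)/def2-SVP.

How often such an estimate holds was counted on some computed cases of the class; for further cases it may hold less often.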